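Which bonds change, how high is the barrier, and what does the transition state look like in the step `Brc1ccc(/[CH:6]=[S+:8]/[O-:1])cc1.FC(F)(F)[C:5]#[CH:9]>>FC(F)(F)[C:5]1=[CH:9][C@@H:6](c2ccc(Br)cc2)[S:8][O:1]1`?

On seeing the two structures, the forecaster thought that C6 would be the more nucleophilic end of the sulfine. It reasoned that the trifluoromethyl group would polarise the alkyne and make C9 the electrophilic site, because charge arriving on C5 should find support in the group next to it. The forecaster concluded that C6-C9 would be appreciably more advanced at the transition state than O1-C5, with the oxygen end lagging as the ring shut. It guessed a length for each of these two bonds and expected O1-C5 to be the longer. For the barrier, the forecaster reasoned that a linear alkyne should pay an energy price to bend, and it thought that a good orbital match between the electron-poor alkyne and the reactive sulfine should ease that price. The forecaster judged that these two effects would settle the height of the barrier above the prereactive complex. The forecaster concluded that the transition state would be central, on the strength of those two distances and of a ring closure expected to release much energy.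

The step drawn here, read from left to right, is a 1,3-dipolar cycloaddition of a sulfine (a thiocarbonyl oxide) to an alkyne.

Partner A is `[O-:1]/[S+:8]=[CH:6]/c1ccc(Br)cc1`, which bears O1, C6 and S8, and partner B is `[CH:9]#[C:5]C(F)(F)F`, which bears C5 and C9.

The drawing can be read directly. In the sulfine, C6 carries a hydrogen and the bromophenyl ring and is double-bonded to S8, which bears the formal positive charge, while O1 on sulfur bears the formal negative charge. In the alkyne, C9 carries the hydrogen and C5 carries the trifluoromethyl group. Two bonds form, C6-C9 and O1-C5. The C6-S8 bond drops to a single bond, and C9-C5 goes from the triple bond of the alkyne to the double bond of the product. The product is a five-membered ring made of C5, C9, C6, S8 and O1, with a stereocentre at C6.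

How long are the two forming bonds at the saddle point? The optimised structure has C6-C9 at 2.25 Å at the transition state.

The forecast of 2.18 Å for C6-C9 came out 0.07 Å too short, which counts as a hit.

For the other forming bond the calculation has O1-C5 at 2.09 Å.

The forecast of 2.42 Å for O1-C5 came out 0.33 Å too long.

The finished ring has C6-C9 at 1.51 Å at the product end of the path and O1-C5 at 1.35 Å.

The electronic side comes next. By bond order is meant the Wiberg bond order in the IAO basis, by charge the IAO charge, at B3LYP-D3(BJ)/def2-SVP. The bond order of C6-C9 at the transition state, 0.32, and that of O1-C5, 0.30, are about the same. The bonds already present in the two partners stand at a C6-S8 bond order of 1.30 at the transition state, a C9-C5 bond order of 2.50 and an O1-S8 bond order of 1.16. Along the path the bonds change in one stage. How far along the path does the saddle point lie? C6-C9 has made 31% of its change in bond order at the transition state, and O1-C5 has made 27% of its change in bond order. The two forming bonds have made 29% of their change in bond order on average.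

The blind forecast that the transition state would be central does not hold: the saddle point is early.

Charge moves between the two molecules as well. Partner A has given up 0.03 e of charge at the transition state, and partner B has taken up 0.03 e of charge at the transition state. On the sulfine, the calculation shows a charge of -0.37 e on C6 at the reactant end of the path and a charge of -0.27 e on C6 at the transition state. The oxygen end of the same molecule shows a charge of -0.76 e on O1 at the reactant end of the path and a charge of -0.67 e on O1 at the transition state.

What remains is the energy. Unless something else is named, an energy here is an electronic energy at ωB97M-V/def2-TZVP on geometries from B3LYP-D3(BJ)/def2-SVP in the gas phase, and a barrier is counted from the complex of the two partners. The frontier orbitals offer two routes for electrons to flow between the molecules, and the gap from the HOMO of partner A to the LUMO of partner B at B3LYP-D3(BJ)/def2-SVP, 6.0 eV, and the gap from the HOMO of partner B to the LUMO of partner A at B3LYP-D3(BJ)/def2-SVP, 6.1 eV, are about the same. The price of reaching the saddle point can be divided between the two molecules and their contact: the 9.7 kcal/mol of electronic energy to distort partner A, the 9.7 kcal/mol of electronic energy to distort partner B and the electronic interaction energy of -11.1 kcal/mol between them add up to the barrier of 8.3 kcal/mol in electronic energy above the separated molecules at B3LYP-D3(BJ)/def2-SVP in the gas phase. The other starting point brings a barrier of 13.0 kcal/mol in electronic energy above the complex of the two partners at B3LYP-D3(BJ)/def2-SVP in the gas phase. Keep basis-set superposition in mind: with a double-zeta basis, partners that sit close use each other's basis functions, so the complex and the saddle point both come out a few kcal/mol too low relative to the separated molecules. Changing the surrounding medium is a further question, and going from the gas phase to the SMD (solvation model based on density) continuum model of acetonitrile at B3LYP-D3(BJ)/def2-SVP, in electronic energy, moves the barrier, counted from the separated molecules, by 0.7 kcal/mol, which counts as about the same. The step as a whole comes with a reaction energy in electronic energy between the minima at the two ends of the path at ωB97M-V/def2-TZVP//B3LYP-D3(BJ)/def2-SVP in the gas phase that comes to -53.6 kcal/mol.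

The height of the barrier itself remains to be stated. The calculation gives a barrier of 19.7 kcal/mol in electronic energy above the complex of the two partners at ωB97M-V/def2-TZVP//B3LYP-D3(BJ)/def2-SVP in the gas phase.

The blind forecast of 17.0 kcal/mol for the barrier in electronic energy above the complex of the two partners at ωB97M-V/def2-TZVP//B3LYP-D3(BJ)/def2-SVP in the gas phase came out 2.7 kcal/mol too low.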